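`COC(=O)[C@H]1[C@H](C(C)=O)[C@@:1]2(C)[N:7]=[N:4][C@@H:9]1[N:3]=[N:5]2`

C1-N5 and N3-C9 are the two bonds to look at in this reaction: `COC(=O)[C@H]1[C@H](C(C)=O)[C@@:1]2(C)[N:7]=[N:4][C@@H:9]1[N:3]=[N:5]2>>COC(=O)[C@H]1[C@H](C(C)=O)[C:1](C)=[N:7][N:4]=[CH:9]1.[N:3]#[N:5]`.

The step drawn here, read from left to right, is a retro-Diels-Alder loss of dinitrogen from the bridged adduct of an azine and an alkene or allene.

What is the starting molecule? It is a bicycle, `COC(=O)[C@@H]1[C@H:9]2[N:3]=[N:5][C@:1](C)([N:7]=[N:4]2)[C@H]1C(C)=O`, with C1 and C9 as its two bridgehead carbons. Three bridges of two atoms each join them. One bridge is the pair N7 and N4, double-bonded to each other, with N7 on C1 and N4 on C9. The second is the pair N5 and N3, also double-bonded to each other, with N5 on C1 and N3 on C9. The third is a pair of saturated carbons. Any two of the bridges make a six-membered ring with the bridgeheads.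

What sits at the reacting atoms? C1 bears a methyl group and C9 a hydrogen. In the carbon bridge, the carbon bonded to C1 carries an acetyl group, and the carbon bonded to C9 carries a methyl ester group. The four nitrogens carry no substituent.

What leaves? C1-N5 breaks at one bridgehead and N3-C9 breaks at the other. The N3 and N5 pair departs as dinitrogen, `[N:3]#[N:5]`, and N5-N3 rises to a triple bond.

What is new in the ring left behind, `COC(=O)[C@@H]1[CH:9]=[N:4][N:7]=[C:1](C)[C@H]1C(C)=O`? It is a single six-membered ring. C1-N7 rises to a double bond, with C1 bearing the methyl group, and C9-N4 rises to a double bond, with C9 bearing the hydrogen. N4-N7 drops to a single bond.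

Measured from the reactant at its lowest located minimum, the two barriers share one level, B3LYP-D3(BJ)/def2-SVP in the gas phase, which also gave geometries and harmonic frequencies; in this class one molecule passes through the saddle point.

The zero-point energy is the vibrational energy left at absolute zero; the saddle point's share less the starting point's is added to the electronic barrier.

The electronic barrier of this step, 9.3 kcal/mol, becomes 7.4 kcal/mol with zero-point energy: the correction amounts to -1.9 kcal/mol.

562 of this class's steps give a median correction of -1.9 kcal/mol; their middle four fifths span -2.0 kcal/mol to -1.7 kcal/mol; the step told here lies inside that range.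

The class's lesson for a further step: electronic barrier less 1.9 kcal/mol for the barrier with zero-point energy; a margin of 0.2 kcal/mol covered at least four in five counted steps.

Here: 7.4 kcal/mol with the median correction, 7.4 kcal/mol by the calculation: 0.0 kcal/mol apart, inside the margin.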